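`F[C:2]1=[CH:5][C@H:4]2CC[C@@H:6]1[C:7]2=[O:8]`

C4-C7 and C6-C7 are the bonds to watch in `F[C:2]1=[CH:5][C@H:4]2CC[C@@H:6]1[C:7]2=[O:8]>>[O+:8]#[C-:7].F[C:2]1=[CH:6]CC[CH:4]=[CH:5]1`. The step drawn here, read from left to right, is a cheletropic loss of carbon monoxide from a cyclic ketone to a diene.

The reactant, `[O:8]=[C:7]1[C@H:6]2CC[C@@H:4]1[CH:5]=[C:2]2F`, is a bridged bicyclic ketone, and it pays to walk around its skeleton by the labels. C4 and C6 are the two bridgehead carbons, and each carries one hydrogen. Three bridges join them. One bridge is the carbonyl carbon C7 alone, with O8 as its oxygen. A second bridge is the pair C5 and C2, joined by a double bond, with C5 bonded to C4 and C2 bonded to C6. The third bridge is two methylene groups with nothing on them.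

Now the changes. C4-C7 breaks and C6-C7 breaks, and those are the only two bonds that break. No bond forms between atoms that were apart in the reactant. Once both are gone, C7 and O8 leave as carbon monoxide, `[C-:7]#[O+:8]`. C7-O8 is a double bond in the ketone and is drawn as a triple bond in the departing molecule, with a formal positive charge on O8 and a formal negative charge on C7.

The remaining carbons stay in one six-membered ring, the diene `F[C:2]1=[CH:6]CC[CH:4]=[CH:5]1`. Its double bonds are not where the reactant had its double bond. C4-C5 rises to a double bond, C2-C6 rises to a double bond, and C5-C2 drops to a single bond. The diene therefore runs C4, C5, C2, C6, and the two methylene groups close the ring between its ends. C4 and C6 are stereocentres as drawn in the reactant, and in the diene neither of them is.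

The one substituent at the reacting atoms is the fluorine on C2, which carries no hydrogen, while C5 carries a hydrogen. C6 thus has the fluorine-bearing carbon as a neighbour, and C4 has the hydrogen-bearing C5. Each bridgehead also has a methylene neighbour. In the diene the fluorine stands on an inner carbon, right next to the end carbon C6.

A bond's progress is the share made of its change in Wiberg bond order from end to end of the path; the energies, electronic, in the gas phase, at B3LYP-D3(BJ)/def2-SVP, count from the minimum at the reactant end of the path. The barrier comes to 32.8 kcal/mol, the reaction energy to +5.2 kcal/mol. The saddle point has C4-C7 at 2.07 Å (bond order 0.42) and C6-C7 at 2.12 Å (bond order 0.39). On the mean the two breaking bonds have come 56% of their way at the saddle point; the 333 steps of its class computed alike show a median of 58%, eight of ten between 56% and 60%: this step lies at the lower edge of that span, within a point of its end. Halved at the median of their reaction energies, +28.4 kcal/mol, these steps show a median of 57% at the saddle points of the less uphill half and of 58% in the other half: within a point of each other: in this class the two halves do not part; this step is of the less uphill half. Its class beside two others computed alike, in the order of their median reaction energies; each gives that median and the median of how far the bonds have come at the saddle points: a Diels-Alder reaction with an alkyne as the dienophile, 78 steps: -54.9 kcal/mol, 29%; a rearrangement of an isocyanide to a nitrile, 195 steps: -19.3 kcal/mol, 61%; this step's class, 333 steps: +28.4 kcal/mol, 58%. Eight of ten or more of the steps of this step's class keep within 2 points of its median; allow for as much on a next step of the class.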